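The groups on and next to the reacting atoms can be read off the reaction as drawn: `N#Cc1cccc([C@:1]23O[C@H:9]([CH:8]=[CH:4]2)[C:7](C(F)(F)F)=[C:5]3C(F)(F)F)c1>>N#Cc1cccc(-[c:1]2o[cH:9][c:7](C(F)(F)F)[c:5]2C(F)(F)F)c1.[CH:4]#[CH:8]`. As drawn, from left to right, this step is a retro-Diels-Alder loss of an alkyne from a 7-oxanorbornadiene to a furan. The reactant has two bridgehead carbons, C1 and C9, linked by a single oxygen atom and by two two-carbon bridges. C1 carries a phenyl ring with a cyano group meta to the point of attachment; C9 carries one hydrogen. One two-carbon bridge is the double bond C5-C7, with a trifluoromethyl group on each of its atoms: C5 is bonded to C1, and C7 to C9. The other is the double bond C4-C8, with one hydrogen on each of its atoms: C4 is bonded to C1, and C8 to C9. The skeleton contains a six-membered carbon ring running through C1, C4, C8, C9, C7 and C5, and the oxygen closes two five-membered rings across it. Of the reacting atoms, C1 bears the aryl group, C5 and C7 bear the trifluoromethyl groups, and C4, C8 and C9 each bear a hydrogen. Two bonds break, C1-C4 and C9-C8, one at each bridgehead, and both tie the hydrogen-bearing bridge to the skeleton. The oxygen keeps its bonds to C1 and C9. C4-C8 rises to a triple bond, which gives ethyne with its two hydrogens. In the five-membered ring that remains, the furan of the product, C1-C5 and C7-C9 gain double-bond character and C5-C7 drops to a single bond. Counted from the reactant at its lowest located minimum; in this class one molecule passes through the saddle point; all at B3LYP-D3(BJ)/def2-SVP in the gas phase, the geometries and harmonic frequencies too. Vibrations keep half a quantum each even at absolute zero: the zero-point energy; its change on the way to the saddle point goes into the barrier. 34.3 kcal/mol in electronic energy, 31.3 kcal/mol with zero-point energy: a correction of -3.0 kcal/mol. 196 reactions counted for the class: a median correction of -2.9 kcal/mol, four in five between -3.4 kcal/mol and -2.3 kcal/mol. A margin of 0.6 kcal/mol around the electronic barrier less 2.9 kcal/mol took in at least four in five of these reactions: keep it for a further reaction. Here: 31.4 kcal/mol with the median correction, 31.3 kcal/mol by the calculation: 0.1 kcal/mol apart, inside the margin.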